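How does this fluorinated diene line up with the dicyano alkene, and what barrier does each way round have?

Begin with what the drawings show. The diene is `F[C:8]([CH:9]=[CH2:1])=[CH2:6]`: the fluorine sits on the internal carbon C8, C8 also carries the methylene end C6, and its neighbour C9 carries the other methylene end C1. The partner is `N#C[C:2](C#N)=[CH2:7]`: both cyano groups sit on C2, and C7 is a bare methylene end.

Each end of the diene can bond to either carbon of the partner, so there are two ways round. In the meta path C1-C7 and C6-C2 form: `F[C:8]([CH:9]=[CH2:1])=[CH2:6].N#C[C:2](C#N)=[CH2:7]>>N#C[C:2]1(C#N)[CH2:6][C:8](F)=[CH:9][CH2:1][CH2:7]1`. In the para path C1-C2 and C6-C7 form: `F[C:8]([CH:9]=[CH2:1])=[CH2:6].N#C[C:2](C#N)=[CH2:7]>>N#C[C:2]1(C#N)[CH2:1][CH:9]=[C:8](F)[CH2:6][CH2:7]1`. Either way the drawn product holds a six-membered ring. The two paths share the rest of the drawn change: C9-C8 rises to a double bond, C1-C9 drops to a single bond, C8-C6 drops to a single bond and C2-C7 drops to a single bond.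

From the structures the forecaster reasoned that the two cyano groups would pull density away from C7. It expected that C7 would be the electrophilic site, and that the bond to C7 would run well ahead of the bond to C2. It thought that the three diene carbons not yet bonded would look like an allylic cation. With C6 bonding to C7 the charge would sit on C8, C9 and C1, and fluorine on C8 could then donate through its lone pairs. With C1 bonding to C7 the charge would sit on C9 and C6, and fluorine on the central carbon could only withdraw. The forecaster argued that the polarised fluorinated double bond would also make C6 the more nucleophilic end. The forecaster expected that the para path would have the lower barrier. It judged that fluorine would be a weak pi donor, and it expected that this would limit the gap between the two barriers.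

The level is ωB97M-V/def2-TZVP//B3LYP-D3(BJ)/def2-SVP in the gas phase, the energies are given in electronic energy and a barrier is counted from the separated molecules, unless something else is named. On the two paths, the blind forecast that the para path would have the lower barrier holds: the barrier in electronic energy above the separated molecules at ωB97M-V/def2-TZVP//B3LYP-D3(BJ)/def2-SVP in the gas phase on the para path, 14.1 kcal/mol, is lower than that on the meta path, 17.0 kcal/mol. The blind forecast of 2.0 kcal/mol for the gap by which the para path would lie below the other, both barriers taken in electronic energy above the separated molecules at ωB97M-V/def2-TZVP//B3LYP-D3(BJ)/def2-SVP in the gas phase, came out 0.9 kcal/mol too small, which counts as a hit.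

Now let us walk each path to its transition state, one at a time. A word on the measure of progress: the bond orders are of Wiberg's kind, in the IAO basis, at B3LYP-D3(BJ)/def2-SVP.

Take the meta path, where C1 meets C7 and C6 meets C2. Its transition state has C1-C7 at 1.99 Å and C6-C2 at 2.67 Å at the meta transition state. C1-C7 stands at 50% of its change in bond order, and C6-C2 stands at 20% of its change in bond order. Which new bond has gone further on this path? C1-C7 is further along than C6-C2 at the meta transition state.

Turn now to the para path, where C6 meets C7 and C1 meets C2. Here the transition state has C1-C2 at 2.79 Å and C6-C7 at 1.99 Å at the para transition state. C6-C7 stands at 50% of its change in bond order, and C1-C2 stands at 15% of its change in bond order. The same question applies to this pair of bonds. C6-C7 is further along than C1-C2 at the para transition state.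

Set the two paths side by side: the barrier in electronic energy above the separated molecules at ωB97M-V/def2-TZVP//B3LYP-D3(BJ)/def2-SVP in the gas phase of the meta path lies 2.9 kcal/mol above that of the para path. As for the verdict on the pair, the para path is favoured over the meta path, of the paths computed.

Where on the path do these saddle points lie? The transition state is early in both paths.

And what about the two products? The reaction energy in electronic energy between the separate, relaxed molecules of the two sides at ωB97M-V/def2-TZVP//B3LYP-D3(BJ)/def2-SVP in the gas phase on the para path, -47.1 kcal/mol, and that on the meta path, -46.3 kcal/mol, are about the same.

One further pair of barriers belongs here: the barrier in electronic energy above the separated molecules at B3LYP-D3(BJ)/def2-SVP in the gas phase on the meta path, 10.0 kcal/mol, is higher than that on the para path, 7.2 kcal/mol.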